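`C[B:8](C)[CH2:4]/[CH:1]=[CH:9]/Cc1ccccc1`

The bond to be made is B8-C9 and the bond to be broken is B8-C4, in the reaction `C[B:8](C)[CH2:4]/[CH:1]=[CH:9]/Cc1ccccc1>>C[B:8](C)[C@H:9](Cc1ccccc1)[CH:1]=[CH2:4]`. The step drawn here, read from left to right, is a 1,3-borotropic shift of an allylboron compound. The reactant, `C[B:8](C)[CH2:4]/[CH:1]=[CH:9]/Cc1ccccc1`, is a neutral molecule with no formal charge on any atom. Its boron atom B8 carries two methyl groups and the methylene carbon C4, three substituents in all. C4 is attached to C1, and C1 is joined by a double bond to C9. That double bond is drawn trans, with the C4 methylene on C1 opposite the benzyl group on C9. C1 and C9 each carry one hydrogen, and C4 carries two. The benzyl group is a methylene linked to a six-membered phenyl ring, the one ring on either side of the reaction. The reactant has no stereocentre. The two carbons that exchange the boron, C4 and C9, stand at the ends of the three-carbon unit C4-C1-C9, and C1 holds no bond to boron on either side. In the same step, C4-C1 rises to a double bond and C1-C9 drops to a single bond. The methyl groups on boron and the phenyl ring take part in none of these four bond changes. In the product, `[CH2:4]=[CH:1][C@@H:9](Cc1ccccc1)[B:8](C)C`, B8 is bound to C9. C9 now bears boron, hydrogen, the benzyl group and a vinyl group, which makes it a stereocentre, drawn as one enantiomer, and C4 is a terminal methylene. Barriers from the reactant at its lowest located minimum, in electronic energy, in the gas phase, on geometries optimised at B3LYP-D3(BJ)/def2-SVP. This step's barrier is 15.7 kcal/mol at B3LYP-D3(BJ)/def2-SVP and 17.4 kcal/mol at B3LYP-D3(BJ)/def2-TZVP: it moves by +1.7 kcal/mol. For that change the class's median is +2.2 kcal/mol over 47 steps computed alike; eight of ten lie between +1.4 kcal/mol and +2.6 kcal/mol; this step lies inside that span. Add the class's median to a barrier at B3LYP-D3(BJ)/def2-SVP: in eight of ten or more of these steps the sum lay within 0.8 kcal/mol of the barrier at B3LYP-D3(BJ)/def2-TZVP; on a next step of the class allow for as much. For this step too the sum came within the allowance: 17.9 kcal/mol, 0.5 kcal/mol from its barrier at B3LYP-D3(BJ)/def2-TZVP.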